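What sits at the atoms that react in `C[C:9]1=[CH:4][C:3](=O)[C@@:2]1(C)c1cccnc1>>C/[C:9]([CH:4]=[C:3]=O)=[C:2](/C)c1cccnc1`? C2 is a quaternary stereocentre. It carries a methyl group and a pyridine ring, attached through the carbon meta to the ring nitrogen, and its other two bonds go to C3 and C9. C3 is a carbonyl carbon with no hydrogen on it. C4 bears one hydrogen and C9 bears a methyl group, and these two atoms share a carbon-carbon double bond. C2, C3, C4 and C9 are the four atoms of the small ring, which stands apart from the pyridine ring and is joined to it by one single bond at C2.

Which kind of step connects the two structures?

As drawn, from left to right, this step is an electrocyclic ring opening of a cyclobutenone to a vinylketene.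

Which bonds change between the labelled atoms? C3-C2 breaks, and the four-membered ring opens. C4-C9 drops to a single bond. C3-C4 rises to a double bond, and C9-C2 rises to a double bond. The oxygen stays on C3 in both structures, each methyl group stays on its carbon, and every atom of the pyridine ring stands outside the list of changing bonds.

What is new in the product? It is an open chain with two new carbon-carbon double bonds. C3 is now the central carbon of the ketene, with one double bond to oxygen and one to C4. C2 is now an alkene carbon and bears the methyl group and the pyridine ring, with its stereocentre gone. The alkene as drawn places the two methyl groups trans to each other.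

Barriers from the minimum at the reactant end of the path, in electronic energy, in the gas phase, on geometries optimised at B3LYP-D3(BJ)/def2-SVP.

At B3LYP-D3(BJ)/def2-SVP this step's barrier is 24.5 kcal/mol, at ωB97M-V/def2-TZVP 29.3 kcal/mol: a move by +4.8 kcal/mol.

Eight of ten of the 95 steps of its class computed alike show a move between +2.9 kcal/mol and +5.1 kcal/mol, with a median of +4.1 kcal/mol: this step lies inside that span.

Add the class's median to a barrier at B3LYP-D3(BJ)/def2-SVP: in eight of ten or more of these steps the sum lay within 1.2 kcal/mol of the barrier at ωB97M-V/def2-TZVP; on a next step of the class allow for as much.

For this step the sum is 28.6 kcal/mol and the barrier at ωB97M-V/def2-TZVP 29.3 kcal/mol: 0.7 kcal/mol apart, within the allowance; with nothing added the two barriers lie 4.8 kcal/mol apart; this step is one of the 95 steps counted.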